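`Cl[C:6]#[N+:8][O-:9].COC(=O)C1=CC(=O)[CH:7]=[CH:4]C1=O`

As drawn, the two carbons that react, C4 and C7, each carry one hydrogen and no other substituent, and a double bond joins them in the six-membered ring of `COC(=O)C1=CC(=O)[CH:7]=[CH:4]C1=O`, a quinone bearing a methyl ester. Each of the two has a ketone carbonyl carbon as its other ring neighbour. The carbonyl beside C4 is bonded to the ring carbon that bears the ester group. The carbonyl beside C7 is bonded to a ring carbon that carries one hydrogen. These two ring carbons, the one with the ester group and the one with the hydrogen, share the second double bond of the ring, and none of the bonds that change lies there.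

The partner is `Cl[C:6]#[N+:8][O-:9]`. In it, C6 carries a chlorine and is triple-bonded to N8, and N8 is bonded to O9. As drawn, N8 has a formal positive charge and O9 a formal negative charge.

The whole step reads `Cl[C:6]#[N+:8][O-:9].COC(=O)C1=CC(=O)[CH:7]=[CH:4]C1=O>>COC(=O)C1=CC(=O)[C@H:7]2[O:9][N:8]=[C:6](Cl)[C@H:4]2C1=O`. Two bonds form, C6-C4 and O9-C7. In the same step, C6-N8 drops to a double bond and C4-C7 drops to a single bond. At the transition state, the reacting atoms form a ring of five atoms.

The product is `COC(=O)C1=CC(=O)[C@H:7]2[O:9][N:8]=[C:6](Cl)[C@H:4]2C1=O`. It has two rings: a five-membered ring of O9, N8, C6, C4 and C7, and the original six-membered carbon ring, and the two rings share C4 and C7. The chlorine stays on C6, which is now double-bonded to N8 and singly bonded to C4. O9 links N8 to C7. Both ketone carbonyls, the second ring double bond and the ester group remain where they stood in the quinone, so the ester-bearing carbon is still separated from C4 by one carbonyl carbon.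

For this reaction's class there is a card, counted over 54 reactions that we computed ourselves; as drawn, each is a 1,3-dipolar cycloaddition of a nitrile oxide to an alkene, and each has a path that joins its two ends; all of them pair a nitrile oxide with a doubly activated cyclic alkene. The level is ωB97M-V/def2-TZVP//B3LYP-D3(BJ)/def2-SVP in the gas phase, the energies are electronic, and a barrier counts from the separated molecules. On the card the middle eight tenths of the barriers run from 5.1 kcal/mol to 12.6 kcal/mol, around a median of 7.4 kcal/mol. Tried on its own members, each left out in turn, the median of the others misses the calculated barrier by 2.3 kcal/mol on the mean; 56% of these estimates lie within two kcal/mol. For this reaction the estimate, the median of the other members, is 7.5 kcal/mol. Calculated, the barrier is 5.2 kcal/mol. This barrier lies at the lower edge of the span in which eight of ten of the card's barriers lie. The estimate came out 2.3 kcal/mol too high, a miss about as large as the card's mean error of 2.3 kcal/mol. At the saddle point, for C6-C4 the card's middle eight tenths run from 2.11 Å to 2.24 Å, the card's estimate is 2.16 Å, the calculated length 2.23 Å; for O9-C7 the card's middle eight tenths run from 2.20 Å to 2.38 Å, the card's estimate is 2.29 Å, the calculated length 2.35 Å. By how far its bonds have changed, this is an early transition state.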